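The step under discussion is `COB(OC)[C:11]1=[CH:8][C@@H:3]2[C:1](C)=[CH:10][C@H:7]1[C:9](=O)[O:2]2>>COB(OC)[c:11]1[cH:7][cH:10][c:1](C)[cH:3][cH:8]1.O=[C:9]=[O:2]`.

The step drawn here, read from left to right, is a retro-Diels-Alder loss of carbon dioxide from the bicyclic adduct of a 2-pyrone and an alkyne.

The reactant `COB(OC)[C:11]1=[CH:8][C@H:3]2[O:2][C:9](=O)[C@@H:7]1[CH:10]=[C:1]2C` is a bicyclic lactone with two bridgehead carbons, C3 and C7, each bearing one hydrogen. Three bridges of two atoms link them. In the lactone bridge, O2 sits on C3 and C9 sits on C7, and C9 carries the carbonyl oxygen. In one carbon bridge, C8 stands on C3 and bears a hydrogen, while C11 stands on C7 and bears the dimethoxyboryl group; C8 and C11 are joined by a double bond. In the other carbon bridge, C1 stands on C3 and bears a methyl group, while C10 stands on C7 and bears a hydrogen; C1 and C10 are also joined by a double bond. The boron group thus sits next to C7, the bridgehead that holds the carbonyl carbon, and the methyl group sits next to C3, the bridgehead that holds the ring oxygen. The carbons C3, C8, C11, C7, C10 and C1 make up a six-membered ring, and the lactone bridge spans it between C3 and C7.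

Two bonds break, C7-C9 and C3-O2, and no bond forms between atoms that were apart. These two bonds are the only links of the lactone bridge to the carbon ring, so O2 and C9 end up in `O=[C:9]=[O:2]`, where O2-C9 rises to a double bond. In the carbon ring, C7-C10, C7-C11, C1-C3 and C3-C8 gain double-bond character, while C10-C1 and C11-C8 give up double-bond character. New in `COB(OC)[c:11]1[cH:7][cH:10][c:1](C)[cH:3][cH:8]1` is the benzene ring, with the dimethoxyboryl group on C11 and the methyl group on C1, para to each other.

Both barriers count from the reactant at its lowest located minimum, at B3LYP-D3(BJ)/def2-SVP, with geometries and harmonic frequencies of that level, as an ideal gas at 298.15 K and 1 atm; in this class one molecule passes through the saddle point.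

A Gibbs free energy of activation adds to the electronic barrier the changes in zero-point energy, thermal enthalpy and, times minus the temperature, entropy.

This reaction's barrier: 16.8 kcal/mol in electronic energy, 13.9 kcal/mol in free energy; the correction is -2.9 kcal/mol.

One molecule keeps its translation and nearly all its rotation: the entropy term alone comes to -1.2 kcal/mol.

163 reactions of the class are counted: their median correction is -1.9 kcal/mol, and four of five run from -2.2 kcal/mol to -1.5 kcal/mol; here it lies under that range.

Taking 1.9 kcal/mol off the electronic barrier of each of these reactions gave the one in free energy to within 0.4 kcal/mol in at least four cases in five: the margin to keep.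

Here: 16.8 kcal/mol less 1.9 kcal/mol leaves 14.9 kcal/mol, against 13.9 kcal/mol computed: 1.0 kcal/mol apart, outside the margin.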